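The reacting atoms of `C=C[N:7](O)[CH2:2][CH2:1]C>>[H]/[C-:2]=[N+:7](\O)C=C.C[CH3:1]` lie in the propyl chain of the reactant and at the nitrogen that carries it: N7 bears a hydroxy group, a vinyl group and that chain, whose methylene carbon C2 is bonded to N7 and whose neighbouring methylene carbon C1 bears the terminal methyl group. Sorted by what happens to the bonds, this step stands with steps that start from one molecule, from two public data sets, recomputed alike, in which likewise a carbon-hydrogen bond forms, a carbon-carbon bond breaks, a carbon-hydrogen bond breaks and a carbon-nitrogen single bond becomes a double bond. For the class it counts which bonds change and which of them share an atom, nothing else in the molecule; no member has more than 10 non-hydrogen atoms.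

The reactant is one open-chain molecule, and no atom in it carries a formal charge. C2 holds two hydrogens, one of them the named H2, and C1 holds two hydrogens of its own. The C2-H2 bond breaks and the C1-H2 bond forms. The C2-C1 bond breaks in the same step, which cuts the chain into two molecules. One is ethane, made up of C1, its methyl group and H2, with C1 now bearing three hydrogens. In the other, C2-N7 rises to a double bond, C2 bears one hydrogen and a formal negative charge, and N7 bears a formal positive charge. At the saddle point three of the four named atoms, C1, C2 and H2, form a ring, and N7 lies outside it.

Both barriers are electronic energies in the gas phase, counted from the minimum at the reactant end of the path, on geometries from B3LYP-D3(BJ)/def2-SVP. The barrier of this step: 74.6 kcal/mol at B3LYP-D3(BJ)/def2-SVP; 80.1 kcal/mol at ωB97M-V/def2-TZVP; the move, +5.5 kcal/mol. Its class, 94 steps computed alike, has a median of +5.3 kcal/mol for that change, with eight of ten from +0.8 kcal/mol to +9.3 kcal/mol: this step lies inside that span. In eight of ten or more of these steps the class's median, added to the barrier at B3LYP-D3(BJ)/def2-SVP, gave the barrier at ωB97M-V/def2-TZVP to within 4.5 kcal/mol: on a next step of the class computed alike allow for that much. Taken as it is, this step's barrier at B3LYP-D3(BJ)/def2-SVP misses the one at ωB97M-V/def2-TZVP by 5.5 kcal/mol; once the median is added the distance is 0.2 kcal/mol (the sum: 79.9 kcal/mol): within the allowance. This step belongs to the 94 steps counted.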